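`C/[N:4]=[C:3](\C)[O:9][c:2]1cccc(C(F)F)c1`

C2-N4 has to form and C2-O9 has to break, and this is the step that holds them: `C/[N:4]=[C:3](\C)[O:9][c:2]1cccc(C(F)F)c1>>C[N:4]([C:3](C)=[O:9])[c:2]1cccc(C(F)F)c1`. The step drawn here, read from left to right, is a Chapman rearrangement.

The molecule on the left is an aryl imidate and the one on the right is a tertiary amide; they are isomers, both neutral as drawn. In the imidate, N4 has two neighbours, a methyl group and C3, and it is double-bonded to C3. C3 carries a methyl group of its own and is singly bonded to O9. O9 links C3 to C2, a carbon of a benzene ring, and that ring bears a difluoromethyl group meta to C2. In the amide, N4 has three carbon neighbours and no hydrogen: its methyl group, C3 and C2. C3 is the carbonyl carbon of an acetyl group, and O9 is its carbonyl oxygen, with C3 as its one neighbour. C2-N4 is the new bond on the product side, and C2-O9 is gone: C2 passes from O9 to N4. O9-C3 rises to a double bond. C3-N4 drops to a single bond.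

Reaction energies are differences between the reactant and the product, each at its lowest located minimum; one set of geometries, optimised at B3LYP-D3(BJ)/def2-SVP, serves both levels; the energies are electronic, in the gas phase. The reaction energy of this step is -19.5 kcal/mol at M06-2X/def2-TZVP, -20.6 kcal/mol at ωB97M-V/def2-TZVP: the reaction energy shifts by -1.1 kcal/mol. Within the class, over 151 counted steps, the shift has its median at -1.2 kcal/mol; -1.7 kcal/mol to -0.7 kcal/mol holds eight of ten; this step is among those counted and lies inside that span. With a further step of this class in hand, the reaction energy at ωB97M-V/def2-TZVP is estimated as the one at M06-2X/def2-TZVP less 1.2 kcal/mol, usually to within 0.5 kcal/mol, that span's farthest reach from its median; such a margin covers the move from one level to the other and says nothing of the error left at the second. For this step the rule yields -19.5 kcal/mol less 1.2 kcal/mol, that is -20.7 kcal/mol, against -20.6 kcal/mol at ωB97M-V/def2-TZVP; the difference, 0.1 kcal/mol, is inside the margin.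

How often such an estimate holds was counted on some computed cases of the class; for further cases it may hold less often.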